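Look at the board and read the groups at the reacting atoms: `C/[N:1]=[CH:6]/C.C[C:7](=O)[NH2:8]>>C[N:1]([C:7](C)=O)[CH:6](C)[NH2:8]`. A methyl group sits on N1 and another on C6, and C6 also bears a hydrogen; C7 carries a methyl group and an oxygen next to N8. Two carbon-nitrogen bonds form, a carbon-nitrogen bond breaks and a carbon-nitrogen double bond becomes a single bond: this step and the other members of its class, steps that start from two molecules, taken from a public data set and computed anew, share this pattern of bonds. The sorting looks at the changing bonds and at which of them share an atom, at nothing beyond in the molecules; the members hold up to 10 non-hydrogen atoms.

What are your two molecules? The one on the left, `C/[CH:6]=[N:1]/C`, is an imine, with its double bond between N1 and C6. The other, `C[C:7]([NH2:8])=O`, is acetamide: C7 holds a doubly bonded oxygen, and its bond to N8 joins it to the amino group. Which bonds change, and between which atoms? C7-N8 breaks. C6-N8 forms, N1-C7 forms, and C6-N1 drops to a single bond. Which atoms take part at the saddle point? N1, C6, N8 and C7, and there they form a ring of four atoms. What is new in the product, `C[C:7](=O)[N:1](C)[CH:6](C)[NH2:8]`? N1 now bears an acetyl group through C7, and C6 now bears an amino group through N8, which gives C6 two nitrogen neighbours, N1 and N8.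

The two barriers told here count from the separated molecules; in this class two molecules meet at the saddle point; all at B3LYP-D3(BJ)/def2-SVP in the gas phase, the geometries and harmonic frequencies too. A barrier with zero-point energy is the electronic barrier plus the change in the energy that vibrations retain at absolute zero. A correction of +1.6 kcal/mol leads from this step's barrier of 48.6 kcal/mol in electronic energy to 50.2 kcal/mol with zero-point energy. Among 102 steps of this class the correction runs from +0.1 kcal/mol to +1.9 kcal/mol in four cases of five, with +1.2 kcal/mol as its median; the step told here lies inside that range. The rule to carry over: electronic barrier plus 1.2 kcal/mol gives the barrier with zero-point energy, within 1.1 kcal/mol for at least four in five counted steps. The rule's answer for this step is 49.8 kcal/mol, the calculated barrier 50.2 kcal/mol; they part by 0.4 kcal/mol: inside the margin.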